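Student: How high is the barrier of this step, and how far does the number differ from one level of theory to the next?

Tutor: Begin with the ring of five reacting atoms at the saddle point of this step: `COC(=O)[C:6]#[N+:3][O-:2].CCN(C)[C:4]#[N:9]>>CCN(C)[c:4]1[o:2][n:3][c:6](C(=O)OC)[n:9]1`. As drawn, from left to right, this step is a 1,3-dipolar cycloaddition of a nitrile oxide to a cyano group. Now read the two molecules on the left. C6 carries the ester group and a triple bond to N3. N3 bears a formal positive charge and is joined to O2, which bears a formal negative charge. The chain C6, N3, O2 therefore has C6 and O2 as its ends. In the other molecule, C4 carries a nitrogen with an ethyl and a methyl group, and a triple bond to N9, so the cyano group offers the two atoms C4 and N9. Two bonds form: C6-N9 and O2-C4. On the right, O2, N3, C6, N9 and C4 stand in one ring, with the ester group on C6 and the nitrogen with its ethyl and methyl groups on C4.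

The saddle point and the minima on both sides were optimised at B3LYP-D3(BJ)/def2-SVP in gas phase. Every other level here is a single point on those geometries. That leaves three questions open. How high is the barrier at the level of the geometries? What does the dispersion term contribute? And what do a second basis set and a second functional give?

Unless something else is named, an energy here is an electronic energy at B3LYP-D3(BJ)/def2-SVP in the gas phase and a barrier is counted from the separated molecules. On that footing the step has an 8.0 kcal/mol barrier at B3LYP-D3(BJ)/def2-SVP in the gas phase, in electronic energy, above the separated molecules. The step as a whole carries a reaction energy of -63.8 kcal/mol at B3LYP-D3(BJ)/def2-SVP in the gas phase, in electronic energy, between the separate, relaxed molecules of the two sides.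

Next comes B3LYP/def2-SVP, which has the same basis set and no dispersion term. The single point there gives a 12.8 kcal/mol barrier at B3LYP/def2-SVP//B3LYP-D3(BJ)/def2-SVP in the gas phase, in electronic energy, above the separated molecules. Across the whole step stands a reaction energy of -59.2 kcal/mol at B3LYP/def2-SVP//B3LYP-D3(BJ)/def2-SVP in the gas phase, in electronic energy, between the separate, relaxed molecules of the two sides. What does the dispersion term do to the barrier? At B3LYP-D3(BJ)/def2-SVP, in electronic energy, the D3(BJ) dispersion term lowers the barrier, counted from the separated molecules, by 4.8 kcal/mol.

Now change the basis set alone, to B3LYP-D3(BJ)/6-31G(d). This single point yields a 7.3 kcal/mol barrier at B3LYP-D3(BJ)/6-31G(d)//B3LYP-D3(BJ)/def2-SVP in the gas phase, in electronic energy, above the separated molecules. For the whole step it gives a reaction energy of -66.0 kcal/mol at B3LYP-D3(BJ)/6-31G(d)//B3LYP-D3(BJ)/def2-SVP in the gas phase, in electronic energy, between the separate, relaxed molecules of the two sides. And the shift? In electronic energy in the gas phase, the change from B3LYP-D3(BJ)/def2-SVP to B3LYP-D3(BJ)/6-31G(d)//B3LYP-D3(BJ)/def2-SVP moves the barrier, counted from the separated molecules, by 0.7 kcal/mol: the two values count as about the same.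

The last single point brings another functional and another basis set, and it comes to an 11.0 kcal/mol barrier at PBE0-D3(BJ)/def2-TZVP//B3LYP-D3(BJ)/def2-SVP in the gas phase, in electronic energy, above the separated molecules. The whole step there has a reaction energy of -67.9 kcal/mol at PBE0-D3(BJ)/def2-TZVP//B3LYP-D3(BJ)/def2-SVP in the gas phase, in electronic energy, between the separate, relaxed molecules of the two sides. And the shift for this one? In electronic energy in the gas phase, the change from B3LYP-D3(BJ)/def2-SVP to PBE0-D3(BJ)/def2-TZVP//B3LYP-D3(BJ)/def2-SVP raises the barrier, counted from the separated molecules, by 3.0 kcal/mol.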